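The nitro group of `CN(C)C(=O)C[C:5](C)([CH3:2])[N+:3](=[O:4])[O-:7]` stands on C5, a carbon that also bears two methyl groups and a methylene link to the carbonyl carbon of the dimethylamide group. C2 is one of those methyl carbons and H2 one of its hydrogens, while N3 carries O4 and O7. The step as drawn is `CN(C)C(=O)C[C:5](C)([CH3:2])[N+:3](=[O:4])[O-:7]>>CN(C)C(=O)C[C:5](C)=[CH2:2].[N:3](=[O:4])[OH:7]`. The step drawn here, read from left to right, is a five-centre loss of nitrous acid from a nitroalkane. Reading the two sides against each other, H2-C2 and C5-N3 break, H2-O7 forms, and C2-C5 rises to a double bond. H2 has to pass from C2, on C5, to O7, on N3. The drawing leaves three questions open: how far has each of these bonds come at the transition state, how do the two bonds to H2 move relative to each other, and how high does the path climb?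

In the calculation, the reactant has an H2-C2 distance of 1.10 Å at the reactant end of the path and a C5-N3 distance of 1.55 Å, and the saddle point has 1.30 Å for H2-O7 and 1.33 Å for H2-C2 and 2.36 Å for C5-N3 at the transition state. What do these distances amount to in bonding terms? Charges are IAO charges and bond orders are Wiberg bond orders in the IAO basis, at B3LYP-D3(BJ)/def2-SVP. C5-N3 stands at 80% of its change in bond order at the transition state; H2-C2 stands at 56% of its change in bond order, and H2-O7 stands at 49% of its change in bond order. The three forming and breaking bonds have made 62% of their change in bond order on average, and the transition state is late. Around the nitrogen, the optimised structure has N3-O7 with a bond order of 1.35 at the transition state and N3-O4 with a bond order of 1.66, and between the two carbons it has C2-C5 with a bond order of 1.42.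

Which atoms carry the shift in charge? The nitrogen has a charge of 0.54 e on N3 at the reactant end of the path and a charge of 0.25 e on N3 at the transition state. The migrating hydrogen has a charge of 0.13 e on H2 at the reactant end of the path and a charge of 0.28 e on H2 at the transition state.

As for the two bonds to H2, along the path H2-C2 and H2-O7 change together. For the path as a whole, along the path the bonds change in one stage.

What remains is the height of the step. Unless the sentence names something else, read every energy as free energy (harmonic, 1 atm) at PBE0-D3(BJ)/def2-TZVP on geometries from B3LYP-D3(BJ)/def2-SVP in the gas phase and every barrier as measured from the minimum at the reactant end of the path. The climb to the saddle point comes out as a barrier of 37.3 kcal/mol at PBE0-D3(BJ)/def2-TZVP//B3LYP-D3(BJ)/def2-SVP in the gas phase, in free energy (harmonic, 1 atm), above the minimum at the reactant end of the path. The step closes with a reaction energy of 16.4 kcal/mol at PBE0-D3(BJ)/def2-TZVP//B3LYP-D3(BJ)/def2-SVP in the gas phase, in free energy (harmonic, 1 atm), between the minima at the two ends of the path.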